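The forecaster could see two drawn molecules, the product, the list of bonds that change and the method to be used; it could see no energy, no geometry and no charge. What stands on the page is this: `C[CH:8]=[O:6].N[CH:3]=[CH2:4]>>C[C@H:8]1[O:6][C@@H:3](N)[CH2:4]1`. To name the players, partner A is `[CH2:4]=[CH:3]N`, which bears C3 and C4, and partner B is `C[CH:8]=[O:6]`, which bears O6 and C8. The product `C[C@@H:8]1[CH2:4][C@H:3](N)[O:6]1` is a four-membered ring with one oxygen in it. Two new bonds are needed to build it. C8-C4 forms between the aldehyde carbon and the unsubstituted end of the alkene. O6-C3 forms between the carbonyl oxygen and the carbon that carries the amino group. The reacting atoms C8, O6, C3 and C4 make up the ring of four atoms.

From these drawings the forecaster reasoned that the amino group on C3 pushes electron density onto C4, and that C4 should therefore be the attacking end of the alkene. The forecaster judged the aldehyde carbon C8 to be the site that would take that attack. The carbon-carbon bond was therefore expected to be the further developed of the two at the saddle point. The oxygen was expected to close onto C3 only once positive character had built up there, so the forecaster pictured that contact as still long.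

For the barrier, the forecaster argued that a thermal closure to a small ring should be costly. It reasoned that the amino group and the carbonyl group would ease this cost by supporting the separation of charge. The forecaster thought that the absence of any surrounding medium would take some of that help away, and that the aldehyde would be no strong partner for the attack. As to the place of the saddle point on the path, the forecaster reasoned that one bond would be far along and the other only starting, so that the overall progress should fall in the middle.

Now to the computed geometry. The optimised saddle point has a C8-C4 distance of 1.69 Å at the transition state. On this carbon-carbon contact, the forecast of 2.05 Å for C8-C4 is 0.36 Å longer than the calculated value. For scale, the finished ring has a C8-C4 distance of 1.54 Å at the product end of the path. The other contact comes out as an O6-C3 distance of 2.32 Å at the transition state. The forecast of 2.45 Å for O6-C3 is 0.13 Å longer than the calculated value and counts as a hit. In the oxetane itself the calculation finds an O6-C3 distance of 1.46 Å at the product end of the path.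

Lengths are one way to follow a bond, bond orders another. A word on definitions: by bond order is meant the Wiberg bond order in the IAO basis, by charge the IAO charge, at B3LYP-D3(BJ)/def2-SVP. Counted that way, C8-C4 has covered 74% of the way to its product bond order at the transition state, and O6-C3 has covered 23% of the way to its product bond order. For the pair of them, the two forming bonds have made 49% of their change in bond order on average. Regarding where the saddle point stands along the path, the blind forecast that the transition state would be central holds: the transition state is central.

Electrons also move between the two molecules: partner A has given up 0.51 e of charge at the transition state, and partner B has taken up 0.51 e of charge at the transition state.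

What remains is the height of the climb. The convention is as follows: the level is ωB97M-V/def2-TZVP//B3LYP-D3(BJ)/def2-SVP in the gas phase and the energies are given in electronic energy, unless something else is named; a barrier is counted from the separated molecules. It helps to see what the climb is made of, and here the 15.9 kcal/mol of electronic energy to distort partner A, the 29.0 kcal/mol of electronic energy to distort partner B and the electronic interaction energy of -13.5 kcal/mol between them add up to the barrier of 31.4 kcal/mol in electronic energy above the separated molecules at B3LYP-D3(BJ)/def2-SVP in the gas phase. With the energy refined on the same geometry, the step has a 31.7 kcal/mol barrier in electronic energy above the separated molecules at ωB97M-V/def2-TZVP//B3LYP-D3(BJ)/def2-SVP in the gas phase. Against that number, the blind forecast of 24.0 kcal/mol for the barrier in electronic energy above the separated molecules at ωB97M-V/def2-TZVP//B3LYP-D3(BJ)/def2-SVP in the gas phase lies 7.7 kcal/mol under the calculated value.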